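In `C[C:3](=O)[CH2:7]/[CH:5]=[N:8]/O>>C[C:3](=O)[N:8](O)[CH:5]=[CH2:7]`, C3 is the carbonyl carbon of an acetyl group: it carries a methyl group and a doubly bonded oxygen, and its remaining bond goes to the methylene carbon C7. C7 is bonded in turn to C5, a carbon with one hydrogen that stands in a double bond to N8, and N8 carries a hydroxyl group. The two sides of the drawing differ in where the acetyl group sits: on C7 at the left, on N8 at the right, where N8 also bears a vinyl group. Reading the two sides against each other, C3-N8 forms and C7-C3 breaks. C7-C5 rises to a double bond and C5-N8 drops to a single bond. The reacting atoms C3, C7, C5 and N8 form a ring of four atoms at the transition state.

The forecaster reasoned that N8 would be the nucleophilic end of the oxime and C3 its electrophilic partner. It reasoned that N8 would approach C3 and push negative charge onto the carbonyl oxygen, and that C7-C3 would loosen only afterwards. It expected C3-N8 to change before C7-C3. The path would then run in two stages: addition-like, then fragmentation-like. The forecaster judged that the transition state would lie near the middle of the path. The forecaster argued that the four-membered cyclic arrangement would raise the barrier, and that the nitrogen and the carbonyl oxygen would lower it.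

Now to the calculation. For all that comes next, energies are given in electronic energy at B3LYP-D3(BJ)/def2-SVP in the gas phase, unless something else is named, and a barrier is counted from the minimum at the reactant end of the path. The bond orders are of Wiberg's kind, in the IAO basis.

Consider the atoms C3, N8 and C7: 25% into the stretch of the path in which the bonds change, the electronic energy at B3LYP-D3(BJ)/def2-SVP in the gas phase stands at 47.1 kcal/mol above the minimum at the reactant end of the path; C3-N8 is 1.84 Å long (bond order 0.38), C7-C3 is 1.87 Å long (0.72). Where does the transition state lie? The transition state lies at 36% of the stretch of the path in which the bonds change. The blind forecast that the transition state would be central holds: judged by how far the bond changes have come, the transition state is central.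

How high is that saddle point? The climb comes out as a 57.7 kcal/mol barrier in electronic energy above the minimum at the reactant end of the path at B3LYP-D3(BJ)/def2-SVP in the gas phase. Beside it stands a 61.4 kcal/mol barrier in electronic energy above the minimum at the reactant end of the path at ωB97M-V/def2-TZVP//B3LYP-D3(BJ)/def2-SVP in the gas phase. On the barrier itself, the blind forecast of 42.0 kcal/mol for the barrier in electronic energy above the minimum at the reactant end of the path at B3LYP-D3(BJ)/def2-SVP in the gas phase came out 15.7 kcal/mol too low.

How far have C7-C3 and C3-N8 come at the transition state? At the transition state, C7-C3 and C3-N8 are about equally far along. Do C3-N8 and C7-C3 change together or one after the other? The blind forecast that C3-N8 would change before C7-C3 along the path does not hold: along the path C3-N8 and C7-C3 change together. C3-N8 reaches half of its change at 34% of the stretch of the path in which the bonds change, and C7-C3 reaches half of its change at 34% of that stretch. As for the form of the path, the blind forecast that the path would run in two stages does not hold: along the path the bonds change in one stage.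

For C3, N8 and C7 again, 100% into the stretch of the path in which the bonds change, the electronic energy at B3LYP-D3(BJ)/def2-SVP in the gas phase stands at 10.8 kcal/mol above the minimum at the reactant end of the path; C3-N8 is 1.44 Å long (bond order 0.99), C7-C3 is 2.90 Å long (0.01). The point at 100% of that stretch is not the path's end: its energy stands 11.3 kcal/mol above the minimum at the product end of the path. The calculation gives a reaction energy in electronic energy between the minima at the two ends of the path at B3LYP-D3(BJ)/def2-SVP in the gas phase that comes to -0.5 kcal/mol. On the same geometries ωB97M-V/def2-TZVP gives this step a reaction energy of +3.2 kcal/mol. Whether the step is uphill or downhill therefore depends on the level.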